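The forecaster saw only structures and the bonds that change; it saw no number of the calculation. The step it saw is `COC(=O)[c:2]1[n:7][n:3][cH:5][n:9][n:10]1.CC(C)[C:6]#[CH:8]>>COC(=O)[C@@:2]12[N:7]=[N:3][C@@H:5]([N:9]=[N:10]1)[CH:8]=[C:6]2C(C)C`.

As drawn, from left to right, this step is a Diels-Alder reaction of an azine with an alkyne.

Partner A is `COC(=O)[c:2]1[n:7][n:3][cH:5][n:9][n:10]1`, which bears C2, N3, C5, N7, N9 and N10, and partner B is `[CH:8]#[C:6]C(C)C`, which bears C6 and C8. The ring of partner A has six atoms. C2 and C5 stand opposite each other in it, with N7 and N3 on one side and N10 and N9 on the other. C2 carries the ester group and C5 carries a hydrogen. In partner B, C6 carries the isopropyl group and C8 is the terminal carbon with its hydrogen. C2-C6 forms and C5-C8 forms, and the product is a bridged bicycle.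

What barrier should this pair have? The forecaster reasoned that the ester group on C2 would lower the empty orbital of partner A. It reasoned that the isopropyl group on C6 would raise the filled orbital of partner B. The forecaster expected the two partners to match reasonably well. It expected the stiffness of partner B to keep the barrier from being very low.

How should the two new bonds compare? The forecaster reasoned that C8 would carry the larger share of the filled orbital of partner B and would be open to attack. It expected C5-C8 to be further advanced on that account. The forecaster judged that C2-C6 would be delayed by the smaller orbital share on C6 and by the meeting of the ester group with the isopropyl group. It expected both bonds to stay far from their final lengths, with C2-C6 the longer of the two.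

Where on the path should the transition state lie? The forecaster reasoned that a step forming two strong carbon-carbon single bonds would release much enthalpy. It concluded that the transition state should be early, with the ring of partner A only a little puckered and partner B only a little bent.

The saddle point comes first. It carries a single imaginary frequency of 458i cm-1, and the path has a single stage.

How long are the new bonds there? The optimised structure has C5-C8 at 2.03 Å at the transition state. The forecast of 2.20 Å for C5-C8 was 0.17 Å too long. The path ends with C5-C8 at 1.49 Å at the product end of the path.

The other new bond stands in the same structure as C2-C6 at 2.46 Å at the transition state. The forecast of 2.35 Å for C2-C6 was 0.11 Å too short, which counts as a hit. Its path ends with C2-C6 at 1.51 Å at the product end of the path.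

How far has the bonding changed at the saddle point? By bond order is meant the Wiberg bond order in the IAO basis, by charge the IAO charge, at B3LYP-D3(BJ)/def2-SVP. In the drawn product, N7-N3 and N10-N9 are double bonds, C2-N7, C2-N10, N3-C5 and N9-C5 are single bonds, and C6-C8 is a double bond. Against that drawing, the saddle point has N7-N3 with a bond order of 1.58 at the transition state and N10-N9 with a bond order of 1.60. At C2 stand C2-N7 with a bond order of 1.28 and C2-N10 with a bond order of 1.26. At C5 stand N3-C5 with a bond order of 1.22 and N9-C5 with a bond order of 1.22. The triple bond of partner B appears as C6-C8 with a bond order of 2.46.

The new bonds show C5-C8 with a bond order of 0.40 and C2-C6 with a bond order of 0.22. C5-C8 stands at 38% of its change in bond order, and C2-C6 stands at 21% of its change in bond order. At the transition state, C5-C8 is further along than C2-C6. The imaginary mode speaks to the same pair: of the stretching of the two forming bonds in the imaginary mode, C5-C8 makes up 76%. The two bonds have a synchronicity of 0.72 at the transition state. On average the two forming bonds stand at 30% of their change in bond order at the transition state. The blind forecast that the transition state would be early holds: the transition state is early.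

Has charge moved between the partners by this point? Partner B has given up 0.15 e of charge at the transition state, and partner A has taken up 0.15 e of charge at the transition state. The terminal carbon of partner B runs from C8 with a charge of -0.26 e at the reactant end of the path to C8 with a charge of -0.21 e at the transition state. The ester-bearing carbon of partner A runs from C2 with a charge of 0.16 e at the reactant end of the path to C2 with a charge of 0.11 e at the transition state. Among the frontier orbitals, the gap from the HOMO of partner B to the LUMO of partner A at B3LYP-D3(BJ)/def2-SVP, 3.9 eV, is smaller than the gap from the HOMO of partner A to the LUMO of partner B at B3LYP-D3(BJ)/def2-SVP, 7.9 eV.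

What does it cost to bring the partners into shape? Here the level is ωB97M-V/def2-TZVP//B3LYP-D3(BJ)/def2-SVP in the gas phase, energies are told in enthalpy and a barrier is measured from the separated molecules, save where something else is named. The electronic distortion energy of partner B at B3LYP-D3(BJ)/def2-SVP in the gas phase, 11.5 kcal/mol, is smaller than that of partner A, 18.2 kcal/mol. Against that cost stands an electronic interaction energy of -21.4 kcal/mol between the two distorted partners at the transition state at B3LYP-D3(BJ)/def2-SVP in the gas phase. The step as a whole comes with a reaction energy of -40.4 kcal/mol in enthalpy between the separate, relaxed molecules of the two sides at ωB97M-V/def2-TZVP//B3LYP-D3(BJ)/def2-SVP in the gas phase.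

How high is the climb to the saddle point? With the saddle point and the minima on both sides kept as optimised at B3LYP-D3(BJ)/def2-SVP, the barrier in enthalpy above the separated molecules in the gas phase comes to 8.9 kcal/mol at B3LYP-D3(BJ)/def2-SVP, 10.8 kcal/mol at M06-2X/6-31G(d), 14.9 kcal/mol at M06-2X/def2-TZVP, 9.4 kcal/mol at PBE0-D3(BJ)/def2-TZVP and 14.7 kcal/mol at ωB97M-V/def2-TZVP. The blind forecast of 21.0 kcal/mol for the barrier in enthalpy above the separated molecules at ωB97M-V/def2-TZVP//B3LYP-D3(BJ)/def2-SVP in the gas phase was 6.3 kcal/mol too high.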